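Let us begin with what you can read off the drawing, before any energy comes in. Here is the first reaction: `CC[N:2]=[N+:3]=[N-:9].CCOC(=O)C[C:1]#[CH:6]>>CCOC(=O)C[c:1]1[n:2](CC)[n:3][n:9][cH:6]1`. Ethyl azide meets a terminal alkyne. N2 carries the ethyl group, C1 carries the chain and C6 carries a hydrogen. Two bonds form, N2-C1 and N9-C6, and a ring of five atoms closes.

Now look at the alkyne of the second reaction: `[CH:6]#[C:1]CCC(=O)OC`. The azide is the same. What has changed? Nothing on a reacting atom. The atom next to C1 is a methylene carbon in both alkynes, and the change sits on that methylene, one atom further off: an ethoxycarbonyl group in one member, a (methoxycarbonyl)methyl group in the other. So one methylene stands between C1 and the carbonyl carbon in the ethoxycarbonyl member, and two stand there in the other. The ester oxygen also ends in ethyl in one member and in methyl in the other.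

What should that do to the barrier? The forecaster reasoned that the alkyl end of the ester would be too remote to be felt. It reasoned that the length of the tether should be the one variable that counts. A carbonyl with one carbon between it and C1 should pull a little electron density from the alkyne and make it a marginally better partner for the azide. With two carbons between, that pull would be diluted further. The forecaster concluded that the shorter tether should be very slightly easier, and that the two barriers should count as effectively the same.

The setting, unless another is named: electronic energy, ωB97M-V/def2-TZVP//B3LYP-D3(BJ)/def2-SVP, the gas phase, with a barrier measured from the separated molecules. On the size of the gap, the blind forecast of 0.6 kcal/mol for the gap between the two barriers in electronic energy above the separated molecules at ωB97M-V/def2-TZVP//B3LYP-D3(BJ)/def2-SVP in the gas phase came out 1.6 kcal/mol too small. The blind forecast that the two barriers would come out about the same does not hold: the barrier in electronic energy above the separated molecules at ωB97M-V/def2-TZVP//B3LYP-D3(BJ)/def2-SVP in the gas phase for the ethoxycarbonyl member, 17.0 kcal/mol, is lower than that for the (methoxycarbonyl)methyl member, 19.2 kcal/mol. Stated from one member to the other, the barrier in electronic energy above the separated molecules at ωB97M-V/def2-TZVP//B3LYP-D3(BJ)/def2-SVP in the gas phase of the ethoxycarbonyl member lies 2.2 kcal/mol below that of the (methoxycarbonyl)methyl member.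

Now go to the transition state of each member, and judge for yourself what you see there. The chain stands on C1. The bond to ask about next is N2-C1, and then N9-C6 at the terminal carbon. How long are they in the optimised structures? N9-C6 at the transition state of the ethoxycarbonyl member, 2.11 Å, is shorter than N2-C1, 2.23 Å. N2-C1 at the transition state of the (methoxycarbonyl)methyl member, 2.22 Å, is longer than N9-C6, 2.13 Å.

And how far has each bond come? The bond orders are of Wiberg's kind, in the IAO basis, at B3LYP-D3(BJ)/def2-SVP. At the transition state of the ethoxycarbonyl member, N9-C6 and N2-C1 are about equally far along, and at the transition state of the (methoxycarbonyl)methyl member, N9-C6 and N2-C1 are about equally far along. Where on the path do these saddle points stand? The transition state is early in both members. Side by side, the two members are about the same in the N2-C1 distance, the N9-C6 distance, the share of its change in bond order that N2-C1 has made and the share of its change in bond order that N9-C6 has made, all at the transition state.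

Where does the step end, once the ring has closed? The reaction energy in electronic energy between the separate, relaxed molecules of the two sides at ωB97M-V/def2-TZVP//B3LYP-D3(BJ)/def2-SVP in the gas phase for the (methoxycarbonyl)methyl member, -76.5 kcal/mol, is higher than that for the ethoxycarbonyl member, -77.7 kcal/mol. Finally, compare the barriers once more: the barrier in electronic energy above the separated molecules at B3LYP-D3(BJ)/def2-SVP in the gas phase for the ethoxycarbonyl member, 10.3 kcal/mol, is lower than that for the (methoxycarbonyl)methyl member, 12.6 kcal/mol.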